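`[c:5]1([NH:6][C:2]([c:4]2[cH:7]cncc2)=[O:3])n(nc([cH:1]1)C(=O)O)Cc1ccc(cc1)F`

The part that moves is the C2-N6 bond, which joins the carbonyl carbon to the amide nitrogen in this molecule: `[c:5]1([NH:6][C:2]([c:4]2[cH:7]cncc2)=[O:3])n(nc([cH:1]1)C(=O)O)Cc1ccc(cc1)F`. No bond forms or breaks: this is a turn around the bond from carbon to nitrogen of an N-aryl amide. C2 carries O3 and, through C4, a pyridine ring. N6 carries H6 and C5, a carbon of a pyrazole ring; the ring nitrogen bonded to C5 holds a fluorobenzyl group, and the ring carbon beyond C1 holds a carboxylic acid. The side of O3 is held by C5 in the form it leaves and by H6 in the form it reaches. The source of both energies and geometries is a neural network potential named OrbMol v2.

The forecaster read the start as the ordinary trans secondary amide, with C5 beside O3, and judged it to lie in one plane, helped by a weak contact between the ring hydrogen on C1 and O3. The end, the forecaster reasoned, was the cis form: H6 beside O3 left the pyrazole ring facing the pyridine ring, the two rings had to twist out of plane to escape each other, the benzyl-bearing side added congestion, and the contact to O3 and part of the conjugation were lost, which placed the end above the start. For the barrier the forecaster looked to the breaking of the donation of the nitrogen lone pair into the carbonyl. An aryl group on nitrogen competed for that lone pair and an aryl group on carbon cross-conjugated with the carbonyl, and both pointed to a barrier lower than that of a simple amide. Against this the forecaster weighed the electron-poor pyridine, which raised the demand of the carbonyl a little, the electron-rich pyrazole, which let the nitrogen stay a good donor, and the extra stabilisation of the start. At the saddle the lone pair was taken to be decoupled, and the axis was pictured stretching to near single-bond length.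

Values are gas-phase electronic energy, counted from the starting form. The calculation gives a climb of 16.0 kcal/mol to the saddle point and 13.0 kcal/mol for the reverse step. The barrier comes from a single initial conformer. On the barrier the forecaster offered 15.5 kcal/mol, which is 0.5 kcal/mol too low. Only one of the two ways over the top was followed. Counted from the start, the final form is 3.0 kcal/mol higher. For the end minus the start the forecast was 4.5 kcal/mol, 1.5 kcal/mol too high.

The potential was trained to match ωB97M-V/def2-TZVPD. The geometry can now be read along the path, from the groups on N6 outward to the rings and back to the axis. Where do the atoms on N6 go as the carbonyl turns? The dihedral angle O3-C2-N6-H6 reads 65° at the saddle, against about -175° in the form it leaves and about 0° in the form it reaches. The torsion O3-C2-N6-C5 moves from about 5° in the form it leaves to -60° at the saddle point and to about -160° in the form it reaches. At the saddle point C5 and H6 straddle the carbonyl plane and lean toward O3. What happens to the shape at N6 itself? The total of the bond angles around N6 is 360° in the form it leaves, about 335° in the transition structure and 357° in the form it reaches. What do the two rings do meanwhile? The twist about N6-C5 (zero when flat) is about 50° in the form it leaves, about 85° at the transition state and about 60° in the form it reaches. The tilt about C2-C4, counted from flat, reads about 0° at the transition state, against about 35° in the form it leaves and about 35° in the form it reaches. The guess that the start lies in one plane did not hold, as both rings are already twisted out of the amide plane there. C2-C4 moves from 1.50 Å in the form it leaves to 1.49 Å in the transition structure and to 1.50 Å in the form it reaches. What, finally, happens to the axis? C2-N6 passes from 1.37 Å through 1.45 Å in the transition structure to 1.38 Å. For the axis at the transition state the guess was 1.44 Å, 0.01 Å too short.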